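`C/[N+:2]([O-:7])=[CH:5]/C1CC1.C1[CH:1]=[CH:4]1`

Two bonds have to be made here, C5-C1 and O7-C4, and you can find the ends of each in the reaction as drawn: `C/[N+:2]([O-:7])=[CH:5]/C1CC1.C1[CH:1]=[CH:4]1>>C[N:2]1[O:7][C@@H:4]2C[C@@H:1]2[C@H:5]1C1CC1`. The step drawn here, read from left to right, is a 1,3-dipolar cycloaddition of a nitrone to an alkene. And what has to be broken? As drawn, no bond breaks outright in this step: C5-N2 drops to a single bond, and C1-C4 drops to a single bond as well.

Take the left-hand molecule. What do you see at its reacting atoms? This is the nitrone `C/[N+:2]([O-:7])=[CH:5]/C1CC1`. N2 carries the formal positive charge, a methyl group and O7, and O7 holds the formal negative charge. A double bond joins N2 to C5, and C5 bears one hydrogen and a cyclopropyl group.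

Now the right-hand molecule, cyclopropene, `C1[CH:1]=[CH:4]1`. It is a three-membered ring in which C1 and C4 share the double bond. Each of these two carbons bears one hydrogen, and a methylene carbon closes the ring. Which end of the nitrone goes to which alkene carbon? The labels tell you: C5 bonds to C1, and O7 bonds to C4.

At the saddle point the reacting atoms form a ring of five atoms, and the shape is endo.

What is new in the product, `C[N:2]1[O:7][C@@H:4]2C[C@@H:1]2[C@H:5]1C1CC1`? It has a five-membered ring of N2, O7, C4, C1 and C5, fused to the three-membered ring along C1-C4. It carries no formal charges, and C1, C4 and C5 are drawn as stereocentres.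

Geometries from B3LYP-D3(BJ)/def2-SVP; on them electronic energies in the gas phase, barriers from the separated molecules. This step's barrier reads 11.3 kcal/mol at B3LYP/def2-SVP and 3.7 kcal/mol at B3LYP-D3(BJ)/def2-SVP, a move by -7.6 kcal/mol. Its class, 299 steps computed alike, has a median of -8.6 kcal/mol for that change, with eight of ten from -10.1 kcal/mol to -7.3 kcal/mol: this step lies inside that span. In eight of ten or more of these steps the class's median, added to the barrier at B3LYP/def2-SVP, gave the barrier at B3LYP-D3(BJ)/def2-SVP to within 1.5 kcal/mol: on a next step of the class computed alike allow for that much. This step's own sum, 2.7 kcal/mol, misses its barrier at B3LYP-D3(BJ)/def2-SVP by 1.0 kcal/mol: within the allowance.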